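`COC(=O)O[C:8]([CH2:6][CH2:1][CH:7]=[CH2:2])=[CH2:4]`

The bond to make is C2-C4 and the bond to break is C1-C6 in the reaction `COC(=O)O[C:8]([CH2:6][CH2:1][CH:7]=[CH2:2])=[CH2:4]>>COC(=O)O[C:8](=[CH2:6])[CH2:4][CH2:2][CH:7]=[CH2:1]`. As drawn, from left to right, this step is a Cope rearrangement.

The reactant is an open chain with no ring in it. Its six reacting carbons run in the order C4, C8, C6, C1, C7, C2, and both ends of that run are methylene ends of double bonds: C4 is double-bonded to C8, and C2 is double-bonded to C7. Between the two double bonds stand the methylene carbons C6 and C1, joined to each other by the single bond that has to go. C8 carries the one substituent on the run: an oxygen that links it to the carbonyl carbon of a methyl carbonate group. C7 bears one hydrogen, and C6, C1, C4 and C2 bear two hydrogens each. No bond of the methyl carbonate group changes as drawn, and its oxygen stays on C8.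

As C2-C4 forms and C1-C6 breaks, C1-C7 rises to a double bond and C6-C8 rises to a double bond, while C2-C7 drops to a single bond and C8-C4 drops to a single bond. At the saddle point the six reacting atoms form a ring, a chair. The product has one new carbon-carbon link, C2-C4, and C1 and C6 are now its methylene ends. Stripped of its labels, the product is the same molecule as the reactant, `C=CCCC(=C)OC(=O)OC`.

Both barriers are electronic energies in the gas phase, counted from the reactant at its lowest located minimum, on geometries from B3LYP-D3(BJ)/def2-SVP. This step's barrier reads 33.5 kcal/mol at B3LYP/def2-SVP and 33.4 kcal/mol at B3LYP-D3(BJ)/def2-SVP, a move by -0.1 kcal/mol. Among the 506 steps of its class computed alike the median move is -2.6 kcal/mol; between -5.0 kcal/mol and -1.6 kcal/mol lie eight of ten: this step lies over the upper end of that span. A next step of this class computed alike: its barrier at B3LYP/def2-SVP plus the class's median, give or take 2.4 kcal/mol, is what to expect at B3LYP-D3(BJ)/def2-SVP: it held in eight of ten or more of these steps. Held against this step: the sum, 30.9 kcal/mol, lies 2.5 kcal/mol from the barrier at B3LYP-D3(BJ)/def2-SVP, 33.4 kcal/mol: outside the allowance.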